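What is the barrier of the step `C[N+:1](=[CH2:3])[N-:2]C(=O)C(F)(F)F.C[C:7](C)=[CH2:5]>>C[N:1]1[CH2:3][C:7](C)(C)[CH2:5][N:2]1C(=O)C(F)(F)F`, and how many numbers can stand under that name?

Begin with the drawing. N1 carries a methyl group and a formal positive charge. It is joined by a double bond to C3, a methylene end, and by a single bond to N2. N2 carries a formal negative charge and bears a carbonyl group whose carbon holds a trifluoromethyl group. In the other partner a double bond joins C5, a methylene end, to C7, which bears two methyl groups. Two new bonds are needed: C3-C7 forms and N2-C5 forms. In the same step, C3-N1 drops to a single bond and C7-C5 drops to a single bond. The product has a ring of five atoms and no formal charges.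

As drawn, from left to right, this step is a 1,3-dipolar cycloaddition of an azomethine imine to an alkene.

Three questions stand open. How high does the saddle point lie? From which starting point is that height counted? How far does the number move with the level of theory?

Read every energy as electronic energy at ωB97M-V/def2-TZVP on geometries from B3LYP-D3(BJ)/def2-SVP in the gas phase unless the sentence names something else, and every barrier as measured from the separated molecules. For this saddle point the calculation finds a barrier above the separated molecules, in electronic energy at ωB97M-V/def2-TZVP//B3LYP-D3(BJ)/def2-SVP in the gas phase that comes to 15.1 kcal/mol.

Next comes the starting point. The separated molecules are one zero, and the minimum at the reactant end of the path is another. That second zero yields a barrier above the complex of the two partners, in electronic energy at ωB97M-V/def2-TZVP//B3LYP-D3(BJ)/def2-SVP in the gas phase that comes to 16.1 kcal/mol. Counted from the complex of the two partners the barrier in electronic energy at B3LYP-D3(BJ)/def2-SVP in the gas phase is 3.9 kcal/mol higher than counted from the separated molecules. One caution: in a basis of this size each partner borrows the other's basis functions once the two are close, which lowers the complex and the transition state by a few kcal/mol against the separated molecules (basis-set superposition).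

Now the level of theory. Method and basis change here, and the structures stay as they are.

On the geometries optimised at B3LYP-D3(BJ)/def2-SVP, the saddle point's and those of the minima on both sides, the barrier in electronic energy above the separated molecules in the gas phase comes to 8.4 kcal/mol at B3LYP-D3(BJ)/def2-SVP, 17.9 kcal/mol at B3LYP/6-31G(d), 13.4 kcal/mol at B3LYP-D3(BJ)/def2-TZVP and 15.1 kcal/mol at ωB97M-V/def2-TZVP. Two of these values can also be read as shifts. Going from B3LYP-D3(BJ)/def2-SVP to B3LYP/6-31G(d)//B3LYP-D3(BJ)/def2-SVP, in electronic energy in the gas phase, raises the barrier, counted from the separated molecules, by 9.5 kcal/mol. Likewise, going from B3LYP-D3(BJ)/def2-SVP to B3LYP-D3(BJ)/def2-TZVP//B3LYP-D3(BJ)/def2-SVP, in electronic energy in the gas phase, raises the barrier, counted from the separated molecules, by 5.0 kcal/mol.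

Where does the step lead? The step has a reaction energy between the minima at the two ends of the path, in electronic energy at ωB97M-V/def2-TZVP//B3LYP-D3(BJ)/def2-SVP in the gas phase that comes to -39.4 kcal/mol. The path shows a reaction energy between the minima at the two ends of the path, in electronic energy at B3LYP-D3(BJ)/def2-SVP in the gas phase that comes to -35.5 kcal/mol.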